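`C[N:9]([CH:6]=[O:5])[SiH:1](C)C>>C/[N:9]=[CH:6]/[O:5][SiH:1](C)C`

`C[N:9]([C:6](c1cccc(C#N)c1)=[O:5])[SiH:1](C)C>>C/[N:9]=[C:6](\c1cccc(C#N)c1)[O:5][SiH:1](C)C`

Each of the two reactions drawn here, read from left to right, is a 1,3-shift of a silyl group from nitrogen to oxygen.

What stays the same in both reactions is the reacting core: an amide whose nitrogen, N9, carries a methyl group and a dimethylsilyl group. The silicon of that group, Si1, holds two methyl groups and one hydrogen. N9 is bonded to the carbonyl carbon C6, and C6 is double-bonded to the oxygen O5. The hydrogen member starts from a formamide, and the 3-cyanophenyl member starts from a benzamide with a cyano group on its ring.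

In both reactions, Si1-O5 forms and Si1-N9 breaks. As drawn, N9-C6 rises to a double bond and C6-O5 drops to a single bond.

The one group that is changed is the group on C6. In the hydrogen member, C6 bears a hydrogen atom. In the 3-cyanophenyl member, C6 bears a benzene ring, and the cyano group stands at the third ring position, counting the ring carbon bonded to C6 as the first. This varied group sits directly on C6, the atom between O5 and N9, and its own bond to C6 neither forms nor breaks. C6 has no drawn bond to Si1.

Each product is a silyl imidate and an isomer of its starting material, with the methyl group on N9 and the dimethylsilyl group on O5.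

The energies at both levels rest on the geometries optimised at B3LYP-D3(BJ)/def2-SVP; the zero of both barriers is the reactant at its lowest located minimum; two barriers that lie 1.0 kcal/mol or less apart count as too close to call; all barriers here are electronic energies in the gas phase.

At B3LYP/def2-SVP the barrier is 19.7 kcal/mol for the hydrogen member and 14.2 kcal/mol for the 3-cyanophenyl member; the 3-cyanophenyl member's is the lower by 5.5 kcal/mol.

The hydrogen member comes to a barrier of 20.0 kcal/mol at B3LYP-D3(BJ)/def2-SVP, the 3-cyanophenyl member to one of 15.0 kcal/mol: the 3-cyanophenyl member has the lower barrier, by 5.0 kcal/mol.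

Between B3LYP/def2-SVP and B3LYP-D3(BJ)/def2-SVP the two barriers move by +0.3 kcal/mol (the hydrogen member) and +0.8 kcal/mol (the 3-cyanophenyl member): the gap (the 3-cyanophenyl member's barrier less the hydrogen member's) goes from -5.5 kcal/mol to -5.0 kcal/mol and so moves by 0.5 kcal/mol.

Across 244 counted pairs of 171 reactions in this class, the sizes of the moves have these medians: 1.0 kcal/mol for a barrier, 0.2 kcal/mol for a gap; for eight of ten gaps the move is 0.5 kcal/mol or less; among the 166 pairs with a called gap at B3LYP/def2-SVP the order is the same at B3LYP-D3(BJ)/def2-SVP for 157, the other way round for none and too close to call for 9; the count takes in this pair too.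

Should a further pair of this class come up, take the gap at B3LYP/def2-SVP as the estimate of the gap at B3LYP-D3(BJ)/def2-SVP, usually to within 0.5 kcal/mol; the barriers themselves move at least twice as far: 1.0 kcal/mol in the median against 0.2 kcal/mol; the 0.5 kcal/mol comes from the spread of the gaps' moves and says nothing of the error of either level.

The gap of this pair moves by 0.5 kcal/mol, which lies within the 0.5 kcal/mol that covers eight cases of ten; and the order stands: the lower barrier is the 3-cyanophenyl member's at B3LYP/def2-SVP and at B3LYP-D3(BJ)/def2-SVP.

How often such an estimate holds was counted on some computed cases of the class; for further cases it may hold less often.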